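`COC(=O)O[C:2]1=[CH:8][C@H:6](c2ccccc2)[N:1]=[N:3][CH2:9]1>>COC(=O)O[C:2](/[CH:8]=[CH:6]/c1ccccc1)=[CH2:9].[N:1]#[N:3]`

`F[C:2]1=[CH:8][C@@H:6](c2ccccc2)[N:1]=[N:3][CH2:9]1>>F[C:2](/[CH:8]=[CH:6]/c1ccccc1)=[CH2:9].[N:1]#[N:3]`

Taken from left to right as drawn, the one reaction is a retro-Diels-Alder loss of dinitrogen from a 3,6-dihydropyridazine to a diene and so is the other.

The methoxycarbonyloxy member and the fluoro member share their ring: each left-hand side is one molecule with a six-membered ring that contains two neighbouring nitrogen atoms and bears a phenyl group on a ring carbon. Round that ring the atoms run C2, C8, C6, N1, N3, C9, with a double bond between C8 and C2 and another between N3 and N1. C9 is a methylene carbon, and C6 carries the phenyl group and one hydrogen. Each right-hand side consists of two molecules: dinitrogen, made up of N1 and N3, and an open-chain diene with the carbon sequence C9, C2, C8, C6. In both members, C6-N1 and C9-N3 break, and the ring is gone. C6-C8 rises to a double bond, C2-C9 rises to a double bond, and C8-C2 drops to a single bond. N3-N1 is a double bond on the left-hand side and a triple bond on the right-hand side.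

The one group that is changed stands on C2: a methoxycarbonyloxy group, joined through its oxygen, in the methoxycarbonyloxy member, and a fluorine atom in the fluoro member. On the left-hand side C2 is a ring atom whose own bonds to C8 and C9 change, and it stands next to C9, which is bonded to N3. On the right-hand side the group stands on C2 as an inner carbon of the diene, next to the methylene end C9.

Lower means further towards the negative; at 1.0 kcal/mol or less apart, two reaction energies are too close to call; reactants and products keep the structures optimised at B3LYP-D3(BJ)/def2-SVP, at whichever level their energy is computed; the four reaction energies are electronic energies, computed for the gas phase; right-hand side less left-hand side, taken between the separate, relaxed molecules of the two sides: that is either member's reaction energy.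

At B3LYP-D3(BJ)/def2-SVP, -36.3 kcal/mol is computed as the reaction energy of the methoxycarbonyloxy member, -39.9 kcal/mol as that of the fluoro member: the fluoro member is lower in reaction energy by 3.6 kcal/mol.

At ωB97M-V/def2-TZVP the reaction energy of the methoxycarbonyloxy member is -38.9 kcal/mol and that of the fluoro member -42.8 kcal/mol: a difference of 3.9 kcal/mol, and the fluoro member lies lower.

Run the fluoro member's reaction forwards and the methoxycarbonyloxy member's backwards, on paper: the energy of that exchange is the fluoro member's reaction energy less the methoxycarbonyloxy member's.

Between B3LYP-D3(BJ)/def2-SVP and ωB97M-V/def2-TZVP the shifts in reaction energy are -2.6 kcal/mol for the methoxycarbonyloxy member, -2.9 kcal/mol for the fluoro member; the difference between the two changes by 0.3 kcal/mol, from -3.6 kcal/mol to -3.9 kcal/mol.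

The count for this class covers 315 pairs built from 253 reactions: 0.5 kcal/mol is the median size of a difference's change, 4.5 kcal/mol that of a reaction energy's shift; in eight pairs out of ten the change is 1.2 kcal/mol or less; a lower member can be named at B3LYP-D3(BJ)/def2-SVP in 240 pairs: at ωB97M-V/def2-TZVP the same member is lower in 201, the other in none, and the call is too close in 39; that count includes this pair.

Looking ahead to the next pair of this class, the difference at ωB97M-V/def2-TZVP can be put equal to the one at B3LYP-D3(BJ)/def2-SVP, a rule that is off by 1.2 kcal/mol or less eight times out of ten; the ranking is kept in 201 of 240 ranked pairs; one reaction energy alone shifts by 4.5 kcal/mol in the median, at least double the 0.5 kcal/mol of a difference; whether either level is right in itself, these counts do not say.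

In this pair the difference changes by 0.3 kcal/mol, within the rule's 1.2 kcal/mol; the fluoro member stays the lower member, at B3LYP-D3(BJ)/def2-SVP and at ωB97M-V/def2-TZVP.

How often such an estimate holds was counted on some computed cases of the class; for further cases it may hold less often.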